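`CO[CH:3]=[C:2]=O.C[C:4](C)=[C:5]=O`

Student: What happens to this ring closure when the hydrogen on C3 is replaced by a methoxy group?

Tutor: Let us begin with what stays the same. Both reactions use the same partner, `C[C:4](C)=[C:5]=O`, in which C4 carries two methyl groups and is double-bonded to the carbonyl carbon C5. In both, this partner meets a molecule in which C3 is double-bonded to C2, and C2 to an oxygen. In both, C3-C5 forms and C2-C4 forms, while C3-C2 drops to a single bond and C4-C5 drops to a single bond. Each product, `CO[CH:3]1[C:2](=O)[C:4](C)(C)[C:5]1=O` and `CC1(C)C(=O)CC1=O`, is a four-membered ring carrying two ketone groups.

One thing differs, the group on C3: `CO[CH:3]=[C:2]=O` has a methoxy group there and `[CH2:3]=[C:2]=O` has a hydrogen. C3 is a reacting atom: it takes on the new bond to C5, and the group sits directly on it.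

Several questions are open now. What happens to the barrier? How far has each new bond come at the transition state? What charge sits on C3? Where does each reaction end?

Take the energies with this convention: the level is ωB97M-V/def2-TZVP//B3LYP-D3(BJ)/def2-SVP in the gas phase and the energies are given in electronic energy, unless something else is named; a barrier is counted from the separated molecules. In the calculation, from the hydrogen member to the methoxy member the barrier in electronic energy above the separated molecules at ωB97M-V/def2-TZVP//B3LYP-D3(BJ)/def2-SVP in the gas phase goes down by 5.2 kcal/mol, from 22.7 kcal/mol to 17.5 kcal/mol.

Now let us look inside each transition state. For this, the bond orders are of Wiberg's kind, in the IAO basis and the charges are IAO charges, at B3LYP-D3(BJ)/def2-SVP. The group stands on C3. The next bond to ask about is C3-C5. Here, the share of its change in bond order that C3-C5 has made at the transition state of the hydrogen member, 74%, is larger than that at the transition state of the methoxy member, 64%. Then we turn to the other new bond, at the far side of the ring, where the share of its change in bond order that C2-C4 has made at the transition state of the methoxy member, 8%, is smaller than that at the transition state of the hydrogen member, 16%.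

Each member can also be read on its own. In the methoxy member's structure, at the transition state of the methoxy member, C2-C4 is less advanced than C3-C5. For the other member, C3-C5 is further along than C2-C4 at the transition state of the hydrogen member. As for the position on the path, the transition state of the methoxy member is early, and the transition state of the hydrogen member is central.

Next come the charges, beginning at the atom that bears the group: the charge on C3 at the transition state of the methoxy member, -0.04 e, is more positive than that at the transition state of the hydrogen member, -0.36 e. Its bonding partner C5 shows a charge of 0.26 e on C5 at the transition state of the methoxy member and a charge of 0.28 e on C5 at the transition state of the hydrogen member. On the remaining pair of atoms, the two members are about the same in the charge on C2 and the charge on C4, all at the transition state.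

Where does the step end? The calculation has this answer: the reaction energy in electronic energy between the separate, relaxed molecules of the two sides at ωB97M-V/def2-TZVP//B3LYP-D3(BJ)/def2-SVP in the gas phase for the hydrogen member, -28.8 kcal/mol, is higher than that for the methoxy member, -36.8 kcal/mol.

Finally, here are the barriers from the method used for the geometries: the barrier in electronic energy above the separated molecules at B3LYP-D3(BJ)/def2-SVP in the gas phase for the methoxy member, 12.9 kcal/mol, is lower than that for the hydrogen member, 18.2 kcal/mol.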